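A fluorine atom, an aldehyde group and a ring oxygen sit on or beside the reacting atoms of `F[C:6](=[CH2:4])[CH:5]=[O:2].C1C[CH:3]=[CH:9]O1>>F[C:6]1=[CH:5][O:2][C@@H:9]2OCC[C@@H:3]2[CH2:4]1`. The step drawn here, read from left to right, is a hetero-Diels-Alder reaction of a heterodiene with an alkene.

What is the heterodiene? It is `[CH2:4]=[C:6](F)[CH:5]=[O:2]`, an aldehyde with a methylene end. Its chain of reacting atoms runs C4, C6, C5, O2. C4 is the methylene carbon, double-bonded to C6. C6 carries the fluorine and is singly bonded to C5. C5 is the aldehyde carbon, with one hydrogen and a double bond to O2.

What is the alkene? It is `[CH:3]1=[CH:9]OCC1`, a five-membered ring holding one oxygen and one double bond, C3-C9. C9 bears one hydrogen and the ring oxygen. C3 bears one hydrogen and a ring methylene group.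

Which atoms join? C4 of the heterodiene meets C3 of the alkene, and O2 meets C9. C4-C3 forms and O2-C9 forms: two new bonds, and none breaks.

Which bonds change their order? C4-C6 drops to a single bond, C5-O2 drops to a single bond and C3-C9 drops to a single bond, while C6-C5 rises to a double bond. At the saddle point the reacting atoms form a ring of six atoms, and the transition state is endo.

What is new in the product? `F[C:6]1=[CH:5][O:2][C@@H:9]2OCC[C@@H:3]2[CH2:4]1` holds a new six-membered ring with one oxygen, fused to the five-membered ring at C3 and C9. C9 now bears two oxygens, O2 and the oxygen of the old ring, and the fluorine stands on a carbon of the new double bond.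

Both barriers are electronic energies in the gas phase, counted from the separated molecules, on geometries from B3LYP-D3(BJ)/def2-SVP. 18.5 kcal/mol at M06-2X/def2-TZVP, 19.2 kcal/mol at ωB97M-V/def2-TZVP: this step's barrier moves by +0.7 kcal/mol between the two. The class's own record, 153 steps computed alike: a median move of +0.4 kcal/mol, eight of ten from 0.0 kcal/mol to +0.8 kcal/mol: this step lies inside that span. Between M06-2X/def2-TZVP and ωB97M-V/def2-TZVP the class's median move is small, +0.4 kcal/mol: on a next step of this class computed alike it is the allowance that counts: 0.4 kcal/mol around the barrier at M06-2X/def2-TZVP with the median added, as in eight of ten or more of these steps. Held against this step: the sum, 18.9 kcal/mol, lies 0.3 kcal/mol from the barrier at ωB97M-V/def2-TZVP, 19.2 kcal/mol: inside the allowance.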